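Groups first, read straight off the drawing: `[CH2:1]=[NH+:9][CH2-:3].C[Si](C)(C)[C:6]#[CH:2]>>C[Si](C)(C)[C:6]1=[CH:2][CH2:1][NH:9][CH2:3]1`. The trimethylsilyl group sits on C6 of the alkyne, and its neighbour C2 carries a single hydrogen. The other molecule is a small charged chain of three atoms, C1, N9 and C3, with nothing but hydrogens on it: C1 is a methylene end double-bonded to N9, N9 bears one hydrogen and the formal positive charge, and C3 is a methylene end with the formal negative charge. Two carbon-carbon bonds form in this step: C1-C2 joins the double-bonded methylene end to the unsubstituted alkyne carbon, and C3-C6 joins the negatively charged end to the silyl-bearing carbon. C1-N9 drops to a single bond and C2-C6 drops to a double bond. New in the product is a ring of five atoms with both formal charges gone, N9 now a neutral ring nitrogen that keeps its hydrogen. We have computed 39 reactions of this reaction's class ourselves and counted them into a card (the numbers of one class's reactions, counted together); as drawn, each of them is a 1,3-dipolar cycloaddition of an azomethine ylide to an alkyne; these reactions all pair an azomethine ylide with a terminal alkyne; the card takes, of each reaction, the path that bonds the substituted carbon of the alkyne to an unsubstituted carbon end of the dipole; they have 7 to 11 non-hydrogen atoms in all. Measured from the separated molecules, every barrier here is an electronic energy at ωB97M-V/def2-TZVP//B3LYP-D3(BJ)/def2-SVP in the gas phase. The card's median barrier is -0.1 kcal/mol, and eight of ten of its barriers lie between -2.4 kcal/mol and 1.9 kcal/mol. Estimating each member by the median of all the others gives a mean absolute error of 1.7 kcal/mol, and 69% of the members come out within two kcal/mol. Without this reaction in the count the card's median, its estimate, is -0.1 kcal/mol. This reaction's calculated barrier is -1.0 kcal/mol. The minus sign means that the saddle point lies below the separated molecules, which first bind to a complex. This barrier lies inside the span in which eight of ten of the card's barriers lie. The estimate is 0.9 kcal/mol too high; this miss is smaller than the card's mean error, 1.7 kcal/mol. The card tells the two forming bonds by their length: in each of its reactions the shorter one and the longer one; at the saddle point, in eight of ten of the card's reactions the shorter forming bond (C1-C2 here) measures between 2.39 Å and 2.53 Å; the card's estimate is 2.51 Å, the calculated length 2.44 Å; in eight of ten of the card's reactions the longer forming bond (C3-C6 here) measures between 2.51 Å and 2.66 Å; the card's estimate is 2.55 Å, the calculated length 2.65 Å.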